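Let us put `CC(=O)[C:7](=O)[C:4](=[O:3])[NH:8]N` on the board and start where the forecaster starts. The forecaster pictured a carbon monoxide leaving in the same step in which the hydrazide nitrogen shifts to the neighbouring carbon. What the drawing tells us is plain enough. C4 carries O3 and N8, and next to it sits C7, a ketone carbon with an acetyl group on its other side. On the product side we have `[O+:3]#[C-:4]` and `CC(=O)[C:7](=O)[NH:8]N`. To get there, N8-C7 forms, C4-C7 breaks and N8-C4 breaks.

Now the reasoning toward the cost. The forecaster reasoned that the lone pair on N8 is shared with the C4 carbonyl group. It reasoned that N8 would have to give up that sharing before it could reach for C7, and that this should make the climb costlier than for an amine nitrogen. Against that, the forecaster thought that the acetyl group next door should make C7 a readier target for the incoming nitrogen. It reasoned that the second hydrazine nitrogen could push some electron density onto N8. The departure of a very stable small molecule was expected to pull the reaction along once C4-C7 had mostly gone. The forecaster judged that a migration through a tight triangle of N8, C4 and C7 should lie high above the reactant, and the barrier was guessed accordingly.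

Then the geometry. The forecaster expected C4-C7 to be stretched markedly at the saddle point. The new N8-C7 contact was expected to be still long there. The forecaster thought that bond making and bond breaking would each be roughly midway, and it concluded that the transition state would be central.

So much for what the structures suggest to an unaided eye. We turn to the optimised saddle point, and we take the triangle side by side. The sides that the reactant already has are our reference: the starting minimum has a C4-C7 distance of 1.55 Å at the reactant end of the path and an N8-C4 distance of 1.36 Å. For the bond that is being made, the saddle point shows an N8-C7 distance of 1.59 Å at the transition state. The forecast of 1.85 Å for N8-C7 came out 0.26 Å too long. For scale, the finished amide bond has an N8-C7 distance of 1.35 Å at the product end of the path. Next the carbon-carbon side of the triangle, where the calculation finds a C4-C7 distance of 1.62 Å at the transition state. On this length, the forecast of 1.95 Å for C4-C7 came out 0.33 Å too long. The third side completes the ring with an N8-C4 distance of 1.77 Å.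

Lengths are one way of asking how far each bond has come; bond orders are another. A word on definitions: charges are IAO charges and bond orders are Wiberg bond orders in the IAO basis, at B3LYP-D3(BJ)/def2-SVP. In the triangle we read an N8-C7 bond order of 0.70 at the transition state and a C4-C7 bond order of 0.71, and for the bond outside the ring a C4-O3 bond order of 2.13. Among the two bonds that C4 has to give up, the bond order of C4-C7 at the transition state, 0.71, is larger than that of N8-C4, 0.54. Expressed as progress, N8-C7 stands at 56% of its change in bond order at the transition state, and N8-C4 stands at 57% of its change in bond order. The carbon-carbon bond is the odd one: C4-C7 stands at 20% of its change in bond order. Across the set, on average the three forming and breaking bonds stand at 44% of their change in bond order, and the computed structure carries a synchronicity of 0.73 at the transition state. That brings us to where the saddle point sits along the path: the blind forecast that the transition state would be central holds: this is a central transition state.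

Do the charges move while all this happens? The nitrogen goes from -0.23 e on N8 at the reactant end of the path to -0.22 e on N8 at the transition state. The ketone carbon goes from 0.27 e on C7 at the reactant end of the path to 0.31 e on C7 at the transition state.

What remains is the energy, and we fix our convention before we quote anything: unless something else is named, an energy here is an electronic energy at M06-2X/def2-TZVP on geometries from B3LYP-D3(BJ)/def2-SVP in the gas phase, and a barrier is counted from the minimum at the reactant end of the path. Between the two ends, the calculation gives a reaction energy in electronic energy between the minima at the two ends of the path at M06-2X/def2-TZVP//B3LYP-D3(BJ)/def2-SVP in the gas phase that comes to -7.4 kcal/mol. The climb to the triangle comes out as a barrier in electronic energy above the minimum at the reactant end of the path at M06-2X/def2-TZVP//B3LYP-D3(BJ)/def2-SVP in the gas phase that comes to 53.6 kcal/mol. The blind forecast of 42.0 kcal/mol for the barrier in electronic energy above the minimum at the reactant end of the path at M06-2X/def2-TZVP//B3LYP-D3(BJ)/def2-SVP in the gas phase came out 11.6 kcal/mol too low.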